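`COC[C:2](COC)=[S+:9][O-:7].FC(F)(F)[C:8]#[CH:5]`

On the first partner, C2 carries two methoxymethyl arms and a double bond to S9, and S9 carries O7, with a formal plus on sulfur and a formal minus on oxygen. On the second partner, C8 bears the trifluoromethyl group and C5 bears one hydrogen. The reaction as drawn: `COC[C:2](COC)=[S+:9][O-:7].FC(F)(F)[C:8]#[CH:5]>>COC[C:2]1(COC)[S:9][O:7][C:8](C(F)(F)F)=[CH:5]1`. The step drawn here, read from left to right, is a 1,3-dipolar cycloaddition of a sulfine (a thiocarbonyl oxide) to an alkyne.

Reading the two sides against each other: C2-C5 forms and O7-C8 forms, which closes a five-membered ring of C2, C5, C8, O7 and S9. C2-S9 drops to a single bond. C2 ends up with four single bonds, two of them to the methoxymethyl arms. The product has a double bond between C5 and C8, and the formal charges on S9 and O7 are gone.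

How high should the climb be from the structures alone? The forecaster reasoned that the trifluoromethyl group would lower the empty pi orbital of the alkyne. It reasoned that bending the linear triple bond would be costly, and that a sulfine would be a fairly weak dipole. The forecaster guessed its barrier from these points. For the reaction energy, the forecaster reasoned that two pi bonds would be traded for two new sigma bonds, and that the charge separation of the dipole would be discharged. It expected the weak sulfur-oxygen bond in the ring to count against this. The forecaster still expected a downhill step.

Now the barrier itself. The level is ωB97M-V/def2-TZVP//B3LYP-D3(BJ)/def2-SVP in the gas phase and the energies are given in electronic energy, unless something else is named; a barrier is counted from the separated molecules. The step has a barrier in electronic energy above the separated molecules at ωB97M-V/def2-TZVP//B3LYP-D3(BJ)/def2-SVP in the gas phase that comes to 18.1 kcal/mol. The blind forecast of 20.0 kcal/mol for the barrier in electronic energy above the separated molecules at ωB97M-V/def2-TZVP//B3LYP-D3(BJ)/def2-SVP in the gas phase came out 1.9 kcal/mol too high, which counts as a hit.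

Next, the starting point of the count. A second zero gives a barrier in electronic energy above the complex of the two partners at ωB97M-V/def2-TZVP//B3LYP-D3(BJ)/def2-SVP in the gas phase that comes to 20.6 kcal/mol. Counted from the complex of the two partners the barrier in electronic energy at B3LYP-D3(BJ)/def2-SVP in the gas phase is 5.5 kcal/mol higher than counted from the separated molecules. One caution: in a basis of this size each partner borrows the other's basis functions once the two are close, which lowers the complex and the transition state by a few kcal/mol against the separated molecules (basis-set superposition).

Then the level of theory. Keeping the structures of the saddle point and of the minima on both sides as B3LYP-D3(BJ)/def2-SVP gave them, the barrier in electronic energy above the separated molecules in the gas phase is 8.0 kcal/mol at B3LYP-D3(BJ)/def2-SVP, 17.1 kcal/mol at B3LYP/6-31G(d), 7.8 kcal/mol at B3LYP-D3(BJ)/6-31G(d) and 18.1 kcal/mol at ωB97M-V/def2-TZVP. Two shifts go beside that, each against the geometry's own level. Set against B3LYP-D3(BJ)/def2-SVP, B3LYP/6-31G(d)//B3LYP-D3(BJ)/def2-SVP raises the barrier, counted from the separated molecules, by 9.2 kcal/mol, both in electronic energy in the gas phase. The other one belongs right next to it. Set against B3LYP-D3(BJ)/def2-SVP, B3LYP-D3(BJ)/6-31G(d)//B3LYP-D3(BJ)/def2-SVP moves the barrier, counted from the separated molecules, by 0.2 kcal/mol, which counts as about the same, both in electronic energy in the gas phase.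

Last, where the step leads. The step comes with a -59.0 kcal/mol reaction energy in electronic energy between the separate, relaxed molecules of the two sides at ωB97M-V/def2-TZVP//B3LYP-D3(BJ)/def2-SVP in the gas phase. The blind forecast of -38.0 kcal/mol for the reaction energy in electronic energy between the separate, relaxed molecules of the two sides at ωB97M-V/def2-TZVP//B3LYP-D3(BJ)/def2-SVP in the gas phase came out 21.0 kcal/mol too high. The path has a -53.0 kcal/mol reaction energy in electronic energy between the minima at the two ends of the path at ωB97M-V/def2-TZVP//B3LYP-D3(BJ)/def2-SVP in the gas phase. The calculation also records a -61.7 kcal/mol reaction energy in electronic energy between the minima at the two ends of the path at B3LYP-D3(BJ)/def2-SVP in the gas phase.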